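On the board we have the open chain and the bicycle it becomes: `c1coc([C:6](/[CH:2]=[CH:5]/CCC[CH:4]=[CH2:3])=[CH2:9])n1>>c1coc([C:6]2=[CH:2][C@@H:5]3CCC[C@H:4]3[CH2:3][CH2:9]2)n1`. We start at C6, which carries an oxazole ring, bonded through the ring carbon that stands between its oxygen and its nitrogen. C6 is also double-bonded to the terminal methylene C9 and singly bonded to C2, and C2 is double-bonded to C5, so C9, C6, C2 and C5 make a conjugated run of four carbons. C5 carries a chain of three methylene groups. That chain ends at C4, which is double-bonded to the terminal methylene C3. Neither C3 nor C9 carries any group besides its hydrogens.

As drawn, from left to right, this step is an intramolecular Diels-Alder reaction.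

Two bonds form, C5-C4 and C9-C3. C5-C4 joins the two carbons at the ends of the chain, so a ring closes there, and C9-C3 closes a second ring. Comparing the two drawings, C2-C6 rises to a double bond, while C5-C2, C6-C9 and C4-C3 each drop to a single bond. As drawn, the product has a six-membered ring fused to a five-membered ring, with the oxazole ring on the six-membered one. C5 and C4 are the two fusion carbons, and the oxazole ring stays on C6.

Two things are open at the board: where the transition state lies on the path, and how high the barrier is. For the energies, barriers are counted from the minimum at the reactant end of the path; unless something else is named they are given in electronic energy, in the gas phase, at B3LYP-D3(BJ)/def2-SVP. For the bonds, bond orders are Wiberg bond orders in the IAO basis and charges are IAO charges.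

We walk the path from the reactant end. The path has a single stage. On the climb we keep our eyes on the pairs C5, C4 and C9, C3. 26% into the stretch of the path in which the bonds change, the electronic energy at B3LYP-D3(BJ)/def2-SVP in the gas phase stands at 14.9 kcal/mol above the minimum at the reactant end of the path; C5-C4 is 2.46 Å long (bond order 0.13), C9-C3 is 2.44 Å long (0.17).

Where does the transition state lie? The transition state comes at 44% of the stretch of the path in which the bonds change, and judged by how far the bond changes have come, the transition state is early. At that saddle point the ring fusion is trans.

How high is the barrier? The calculation gives an 18.4 kcal/mol barrier in electronic energy above the minimum at the reactant end of the path at B3LYP-D3(BJ)/def2-SVP in the gas phase. Next to it comes a 23.3 kcal/mol barrier in electronic energy above the minimum at the reactant end of the path at ωB97M-V/def2-TZVP//B3LYP-D3(BJ)/def2-SVP in the gas phase.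

Once more we look at C5-C4 and C9-C3. 100% into the stretch of the path in which the bonds change, the electronic energy at B3LYP-D3(BJ)/def2-SVP in the gas phase stands at 24.1 kcal/mol below the minimum at the reactant end of the path; C5-C4 is 1.67 Å long (bond order 0.91), C9-C3 is 1.61 Å long (0.97).

At 100% of that stretch the path is not yet at its end: the energy there lies 12.6 kcal/mol above the minimum at the product end of the path. For the whole step we have a reaction energy in electronic energy between the minima at the two ends of the path at B3LYP-D3(BJ)/def2-SVP in the gas phase that comes to -36.7 kcal/mol.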